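Notes to self on one step. What the forecaster could see: the drawn structures, which bonds change, the level, the medium and what was being asked. What it could not see: any number from the calculation. The step as drawn is `Clc1ccc([N:4]=[N+:2]=[N-:1])cc1.COC(=O)[CH:6]=[CH2:8]>>COC(=O)[C@@H:6]1[N:4](c2ccc(Cl)cc2)[N:2]=[N:1][CH2:8]1`. As drawn, from left to right, this step is a 1,3-dipolar cycloaddition of an azide to an alkene. Partner A is `[N-:1]=[N+:2]=[N:4]c1ccc(Cl)cc1`, which bears N1, N2 and N4, and partner B is `[CH2:8]=[CH:6]C(=O)OC`, which bears C6 and C8.

Reading the drawing: in partner A the three nitrogens form a chain, with N4 carrying the chlorophenyl ring, N2 in the middle and N1 at the free end. In partner B, C6 carries the ester group and C8 is the bare methylene end of the double bond. In the product N4 is joined to C6 and N1 to C8, so two bonds form, N4-C6 and N1-C8, and a five-membered ring closes from N4, N2, N1, C8 and C6. C6-C8 drops to a single bond, and so does N4-N2. The chlorophenyl ring stays on N4 and the ester group stays on C6.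

Now the forecaster's reasoning, from those structures alone. It reasoned that the azide would have to bend and the alkene would have to pyramidalize, at a cost in energy. It thought the ester group should ease that cost somewhat, and that the chloro group on the ring would help a little. It expected a barrier from that balance, counted from the complex of the two partners. For the forming bonds, the forecaster reasoned that the ester group would make C8 the more electrophilic end of the alkene. It mistook N1 for the most nucleophilic atom of the azide, which is in fact the substituted nitrogen N4, and so expected N1-C8 to be the shorter forming bond at the transition state. It expected N4-C6 to stay long because that bond would join two substituted atoms. The forecaster concluded that long forming bonds and an exothermic reaction would put the transition state early.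

Over to the calculation. The path runs in one stage, and its saddle point carries a single imaginary frequency of 407i cm-1. On the bond to the ester-bearing carbon, the optimised structure has N4-C6 measuring 2.21 Å at the transition state, and the forecast of 2.40 Å for N4-C6 turned out 0.19 Å too long. Next, the bond at the methylene end: the saddle point has N1-C8 measuring 1.98 Å, and the forecast of 2.10 Å for N1-C8 turned out 0.12 Å too long, which counts as a hit. For scale, the finished ring has N4-C6 measuring 1.46 Å at the product end of the path and N1-C8 measuring 1.48 Å.

The motion across the saddle point comes next. N4-C6 makes up 33% of the stretching of the two forming bonds in the imaginary mode, and N1-C8 makes up 67% of the stretching of the two forming bonds in the imaginary mode.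

How far has the bonding come at that point? Bond orders are Wiberg bond orders in the IAO basis and charges are IAO charges, at B3LYP-D3(BJ)/def2-SVP. The two forming bonds stand at an N4-C6 bond order of 0.30 at the transition state and an N1-C8 bond order of 0.46. Of the drawn bonds that change, the same structure has an N4-N2 bond order of 1.38 and a C6-C8 bond order of 1.46. N4-C6 has covered 31% of the way to its product bond order, and N1-C8 has covered 46% of the way to its product bond order. The two forming bonds have made 38% of their change in bond order on average, with a synchronicity of 0.80 at the transition state. The blind forecast that the transition state would be early holds: this is an early transition state.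

Now the energies. What follows is electronic energy at ωB97M-V/def2-TZVP on geometries from B3LYP-D3(BJ)/def2-SVP in the gas phase, with each barrier counted from the complex of the two partners, wherever nothing else is named. The whole step comes with a reaction energy that comes to -20.9 kcal/mol between the minima at the two ends of the path, in electronic energy at ωB97M-V/def2-TZVP//B3LYP-D3(BJ)/def2-SVP in the gas phase. Taking the climb to the saddle point, level after level on the same structures (the saddle point and the minima on both sides, from B3LYP-D3(BJ)/def2-SVP), the barrier in electronic energy above the complex of the two partners in the gas phase reads 17.9 kcal/mol at B3LYP-D3(BJ)/def2-SVP, 18.0 kcal/mol at B3LYP/6-31G(d), 16.1 kcal/mol at B3LYP-D3(BJ)/6-31G(d), 22.6 kcal/mol at M06-2X/6-311+G(d,p) and 22.7 kcal/mol at ωB97M-V/def2-TZVP. The blind forecast of 19.0 kcal/mol for the barrier in electronic energy above the complex of the two partners at ωB97M-V/def2-TZVP//B3LYP-D3(BJ)/def2-SVP in the gas phase turned out 3.7 kcal/mol too low.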